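`C[C:1](=[O:4])/[CH:9]=[CH:3]\[O:2][C:5](=O)c1ccccc1>>C/[C:1]([O:4][C:5](=O)c1ccccc1)=[CH:9]/[CH:3]=[O:2]`

`C[C:1](=[O:4])/[CH:9]=[CH:3]\[O:2][CH:5]=O>>C/[C:1]([O:4][CH:5]=O)=[CH:9]/[CH:3]=[O:2]`

As drawn, from left to right, either reaction is a 1,5-shift of an acyl group between the two oxygens of an enol ester of a 1,3-dicarbonyl compound.

The single change between the two structures stands on C5: the phenyl member carries a phenyl group there, and the hydrogen member carries a hydrogen atom. Each reactant is built on a chain of four carbons. A methyl group sits on the ketone carbon C1, whose carbonyl oxygen is O4; C1 is joined to C9, a double bond links C9 and C3, and C3 bears O2. O2 carries an acyl group with C5 as its carbonyl carbon, a benzoyl group in the phenyl member and a formyl group in the hydrogen member. In the one step of either reaction, the O4-C5 bond forms and the O2-C5 bond breaks. Along the chain, O4-C1 drops to a single bond, C1-C9 rises to a double bond, C9-C3 drops to a single bond and C3-O2 rises to a double bond. The varied group is therefore attached directly to a reacting atom, C5, which gains one bond and loses another. Each product is an isomer of its reactant: an enol ester through O4 on C1, a benzoate in the phenyl member and a formate in the hydrogen member, with C3 as an aldehyde carbon.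

One set of geometries, from the gas phase, serves both media; two barriers that lie 1.0 kcal/mol or less apart count as too close to call; all barriers here are electronic energies from one level, B3LYP-D3(BJ)/def2-SVP; the two barriers have the same kind of zero: the reactant at its lowest located minimum. The barriers in the gas phase are 19.5 kcal/mol for the phenyl member and 14.5 kcal/mol for the hydrogen member; the gap is 5.0 kcal/mol, and the lower barrier is the hydrogen member's. The phenyl member comes to a barrier of 19.3 kcal/mol in a conductor-like polarizable continuum model of toluene, the hydrogen member to one of 14.7 kcal/mol, a gap of 4.6 kcal/mol with the hydrogen member as the lower. From the gas phase to the conductor-like model of toluene the phenyl member's barrier moves by -0.2 kcal/mol and the hydrogen member's by +0.2 kcal/mol; the gap, the hydrogen member's barrier less the phenyl member's, goes from -5.0 kcal/mol to -4.6 kcal/mol: a move of 0.4 kcal/mol. Taking the counted pairs of the class together, 311 pairs of 235 reactions, the median size of a barrier's move is 0.3 kcal/mol, that of a gap's move 0.2 kcal/mol; 0.5 kcal/mol or less is the move of eight gaps in ten; among the 175 pairs with a called gap in the gas phase the order is the same in the conductor-like model of toluene for 158, the other way round for none and too close to call for 17; this pair is among those counted. As for a further pair of this class, carry the gap over from the gas phase to the conductor-like model of toluene unchanged and allow 0.5 kcal/mol, which covers eight cases of ten; a single barrier moves further, though by less than twice as much: 0.3 kcal/mol in the median against 0.2 kcal/mol; these numbers are on the change of medium alone, not on how true the continuum model is. This pair's gap moves by 0.4 kcal/mol, within the allowance of 0.5 kcal/mol; the order of the two holds, with the hydrogen member the lower in the gas phase as in the conductor-like model of toluene.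

How often such an estimate holds was counted on some computed cases of the class; for further cases it may hold less often.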